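At the reactant end of the path, before any bond has started to change, two neutral molecules face each other, and the whole step as drawn is `[CH3:8][OH:1].C[C@H](c1ccccc1F)[CH:9]=[O:2]>>[CH2:8]=[O:1].C[C@H](c1ccccc1F)[CH2:9][OH:2]`. On the left stand methanol, `CO`, and an aldehyde, `C[C@@H](C=O)c1ccccc1F`. On the right stand formaldehyde, `C=O`, and a primary alcohol, `C[C@@H](CO)c1ccccc1F`. As drawn, from left to right, this step is an uncatalysed transfer of two hydrogens from an alcohol to a carbonyl group.

Start with the methanol. C8 carries three hydrogens and is joined by a single bond to O1, and O1 carries one hydrogen, H1. H8 is one of the three hydrogens on C8. Apart from O1, the only atoms on C8 are hydrogens, and O1 bears nothing beyond C8 and H1.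

Now the aldehyde. C9 is joined by a double bond to O2 and carries one hydrogen of its own. Its third bond runs to a stereogenic carbon, which stands next to the reacting atoms and is itself no reacting atom. That carbon bears a methyl group, a hydrogen and a phenyl ring. The ring has a fluorine on the carbon adjacent to the point of attachment. O2 bears nothing beyond C9. The stereogenic carbon keeps its four substituents, and it is drawn with the same configuration on both sides of the reaction.

Two bonds form in this step, H8-C9 and H1-O2. Two bonds break, H8-C8 and O1-H1. H8 thus passes from carbon to carbon, and H1 passes from oxygen to oxygen. C8-O1 rises to a double bond, and C9-O2 drops to a single bond. All six changes belong to the same step, and the drawing shows no intermediate between its two sides. At the product end, C8 carries two hydrogens and O1 none, while C9 carries two hydrogens, the former H8 and its own, and O2 has become a hydroxyl oxygen bearing the former H1.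

Counted from the complex of the two partners, the energies are electronic, at B3LYP-D3(BJ)/def2-SVP in the gas phase; how far a bond has come is measured by the share made of its change in Wiberg bond order from end to end of the path. The step has a barrier of 32.7 kcal/mol and a reaction energy of +8.0 kcal/mol. The saddle point in numbers: H8-C9 1.35 Å (bond order 0.46), H1-O2 1.17 Å (bond order 0.46), H8-C8 1.34 Å (bond order 0.47) and O1-H1 1.21 Å (bond order 0.42). At the saddle point the four forming and breaking bonds have come 50% of their way on the mean; its class, 93 steps computed alike, has a median of 51%, with eight of ten from 48% to 53%: this step lies inside that span. Up to a reaction energy of +5.8 kcal/mol, their median, these steps make up the less uphill half, with saddle points at a median of 50%; the other half at 52%: in this class the bonds have come less far at the saddle points of the less uphill steps; this step is of the more uphill half. From class to class: of the 154 classes computed alike, the third whose median reaction energies are the most downhill (-108.0 kcal/mol to -35.0 kcal/mol) has its classes' saddle points at a median of 26%, the middle third 39%, the third at the uphill end (-10.0 kcal/mol to +38.3 kcal/mol) 51%; this step's class, at +5.8 kcal/mol, is of the last third; for related steps textbooks know this direction, the more downhill the earlier the saddle point, as the Hammond postulate. On a next step of this step's class allow for 3 points to either side of the class's median: eight of ten or more of its steps lie within that; less far the less uphill that next step is.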